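The bonds to make and break stand in this drawing, `c1cc(/[CH:3]=[CH:1]/[O:5][CH2:9][C:8]#[CH:2])ccn1>>c1cc([C@@H:3]([CH:2]=[C:8]=[CH2:9])[CH:1]=[O:5])ccn1`: C3-C2 has to form and O5-C9 has to break. The step drawn here, read from left to right, is a propargyl Claisen-type [3,3]-sigmatropic rearrangement to an allene.

The starting material is a vinyl propargyl ether built on a pyridine. The pyridine ring has six members, five carbons and one nitrogen, and it carries its one substituent on the carbon opposite the nitrogen. That substituent begins at C3, a carbon bearing one hydrogen and double-bonded to C1. C1 also bears one hydrogen and holds O5, and as drawn the ring and O5 stand trans across the C3-C1 double bond. O5 is an ether oxygen, and its other neighbour is C9, a methylene carbon. C9 is joined to C8, and C8 is triple-bonded to C2, the alkyne end, which carries one hydrogen. Along the chain the reacting atoms run C3, C1, O5, C9, C8, C2, and at the saddle point they form a ring of six atoms.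

Beyond C3-C2 and O5-C9, four bonds change order. C1-O5 rises to a double bond, and the C3-C1 double bond drops to a single bond. C9-C8 rises to a double bond, and the C8-C2 triple bond drops to a double bond. No bond to hydrogen changes, and no bond of the pyridine ring.

The product carries an aldehyde group and an allene on the same carbon. C1 and O5 make up the aldehyde group, and C2, C8 and C9 make up the allene, with a methylene end at C9. C3 now bears the pyridine ring, one hydrogen, C1 and C2, and it is a stereocentre as drawn.

B3LYP-D3(BJ)/def2-SVP for energies, geometries and harmonic frequencies alike, an ideal gas at 298.15 K and 1 atm; in this class one molecule passes through the saddle point, and barriers count from the reactant at its lowest located minimum. From electronic to Gibbs free energy a barrier adds three changes: zero-point energy, thermal enthalpy, and entropy times minus the temperature. 27.4 kcal/mol in electronic energy, 26.3 kcal/mol in free energy: a correction of -1.1 kcal/mol. In the 177 reactions counted for this class the median correction is -0.6 kcal/mol, four in five from -1.4 kcal/mol to +0.5 kcal/mol; here it lies inside that range. For a further reaction of the class: its electronic barrier less 0.6 kcal/mol, margin 1.1 kcal/mol: enough in at least four of five counted reactions. Here: 27.4 kcal/mol less 0.6 kcal/mol leaves 26.8 kcal/mol, against 26.3 kcal/mol computed: 0.5 kcal/mol apart, inside the margin.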